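The bonds to be made and broken are read from the labels of `[H]/N=C1\OC[O:2][CH2:6]1>>[H][H].[H]/N=C1\OC[O+:2]=[C-:6]1`: H6a-H6b has to form, and C6-H6a and C6-H6b have to break. What is called its class here: steps of two public data sets, computed anew, whose bonds form, break and change in order between the same elements and in the same pattern as this one's.

The reactant `[H]/N=C1/[CH2:6][O:2]CO1` is a single molecule with one five-membered ring. Going round the ring, the atoms are C6, O2, an unlabelled methylene carbon, an unlabelled ring oxygen, and an unlabelled carbon, which is bonded to C6. This unlabelled carbon carries an imine group outside the ring, a carbon-nitrogen double bond whose nitrogen bears one hydrogen. C6 is a methylene carbon: its two hydrogens are H6a and H6b, and its two other neighbours are O2 and the imine carbon. O2 is an ether oxygen, with C6 on one side and the unlabelled methylene carbon on the other, and it carries no formal charge as drawn.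

The two hydrogens that depart sit on the one carbon, C6, and they depart as one molecule: `[H][H]`, molecular hydrogen, in which H6a-H6b is the new bond. The other product, `[H]/N=C1/[C-:6]=[O+:2]CO1`, keeps the five-membered ring and the imine group. In it C6-O2 rises to a double bond; C6 bears no hydrogen and a formal negative charge, and O2 bears a formal positive charge, so the molecule as a whole stays neutral. At the saddle point C6, H6a and H6b form a three-membered ring, and C6-O2 lies outside that ring.

The geometries come from B3LYP-D3(BJ)/def2-SVP; the barriers, electronic energies in the gas phase, count from the minimum at the reactant end of the path. -2.5 kcal/mol: by so much this step's barrier moves from M06-2X/def2-TZVP, 94.4 kcal/mol, to ωB97M-V/def2-TZVP, 91.9 kcal/mol. The class's own record, 75 steps computed alike: a median move of -2.8 kcal/mol, eight of ten from -3.0 kcal/mol to -2.5 kcal/mol: this step lies at the upper edge of that span. For a next step of this class computed alike: add the class's median to the barrier at M06-2X/def2-TZVP and allow for 0.3 kcal/mol: in eight of ten or more of these steps the sum lay that near the barrier at ωB97M-V/def2-TZVP. This step's own sum, 91.6 kcal/mol, misses its barrier at ωB97M-V/def2-TZVP by 0.3 kcal/mol: within the allowance; without the median added the miss is 2.5 kcal/mol; this step is itself among the 75 steps counted.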